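I start with the drawing. `CC(C)C[C:2]([C:1](C)=[O:8])=[C:7]=[O:3].C[C:4]#[CH:5]>>CC(C)C[c:2]1[c:1](C)[o:8][cH:5][c:4](C)[c:7]1=[O:3]`

C2 carries the isobutyl group. It also carries C1, the acetyl carbon, which holds a methyl group and O8. C7 is the ketene carbon, double-bonded to C2 and to O3. On the alkyne, C4 carries a methyl group and C5 carries a hydrogen. Two bonds form: O8-C5 and C7-C4. C1-C2 rises to a double bond. O8-C1 drops to a single bond, C2-C7 drops to a single bond, and C4-C5 drops from a triple to a double bond. The ring of the drawn product has six atoms. O3 stays on C7 as the ring ketone oxygen. C5 keeps its hydrogen and sits next to O8. C1 and C4 each keep a methyl group, and C2 keeps the isobutyl group.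

As drawn, from left to right, this step is a [4+2] cycloaddition of an alpha-oxoketene with an alkyne to a 4H-pyran-4-one.

Now the energy. The saddle point and the minima on both sides were optimised at B3LYP-D3(BJ)/def2-SVP. Every other level is a single point on those structures. What does each single point do to the barrier? How high is the barrier at each level? How much energy lies between the two sides at each level? Those three questions are open, and I take them in that order.

One convention comes before any number: what follows is electronic energy at B3LYP-D3(BJ)/def2-SVP in the gas phase wherever nothing else is named, with each barrier counted from the separated molecules.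

I commit to a sequence of levels: one method with its two basis sets, then the other method with its three. I begin with the shifts.

In electronic energy in the gas phase, the change from B3LYP-D3(BJ)/def2-SVP to M06-2X/6-311+G(d,p)//B3LYP-D3(BJ)/def2-SVP raises the barrier, counted from the separated molecules, by 7.1 kcal/mol.

I keep the method and change the basis set.

In electronic energy in the gas phase, the change from B3LYP-D3(BJ)/def2-SVP to M06-2X/def2-TZVP//B3LYP-D3(BJ)/def2-SVP raises the barrier, counted from the separated molecules, by 8.3 kcal/mol.

Now I turn to the other method. I begin where the basis set is the one the geometry was optimised with.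

In electronic energy in the gas phase, the change from B3LYP-D3(BJ)/def2-SVP to ωB97X-D/def2-SVP//B3LYP-D3(BJ)/def2-SVP raises the barrier, counted from the separated molecules, by 4.5 kcal/mol.

I change the basis set and keep the method.

In electronic energy in the gas phase, the change from B3LYP-D3(BJ)/def2-SVP to ωB97X-D/6-311+G(d,p)//B3LYP-D3(BJ)/def2-SVP raises the barrier, counted from the separated molecules, by 6.9 kcal/mol.

One basis set remains for this method.

In electronic energy in the gas phase, the change from B3LYP-D3(BJ)/def2-SVP to ωB97X-D/def2-TZVP//B3LYP-D3(BJ)/def2-SVP raises the barrier, counted from the separated molecules, by 8.1 kcal/mol.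

That settles the first question. Next I want the barriers themselves, in the same sequence, with the geometry's own level at the head.

Keeping the structures of the saddle point and of the minima on both sides as B3LYP-D3(BJ)/def2-SVP gave them, the barrier in electronic energy above the separated molecules in the gas phase is 20.0 kcal/mol at B3LYP-D3(BJ)/def2-SVP, 27.1 kcal/mol at M06-2X/6-311+G(d,p), 28.3 kcal/mol at M06-2X/def2-TZVP, 26.9 kcal/mol at ωB97X-D/6-311+G(d,p), 24.5 kcal/mol at ωB97X-D/def2-SVP and 28.1 kcal/mol at ωB97X-D/def2-TZVP.

The last question concerns the two ends of the step, reactants and product, each taken as relaxed molecules. I go through the levels once more in the same sequence.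

I start with a reaction energy in electronic energy between the separate, relaxed molecules of the two sides at B3LYP-D3(BJ)/def2-SVP in the gas phase that comes to -63.7 kcal/mol. Then I write down a reaction energy in electronic energy between the separate, relaxed molecules of the two sides at M06-2X/6-311+G(d,p)//B3LYP-D3(BJ)/def2-SVP in the gas phase that comes to -57.0 kcal/mol. Beside it stands a reaction energy in electronic energy between the separate, relaxed molecules of the two sides at M06-2X/def2-TZVP//B3LYP-D3(BJ)/def2-SVP in the gas phase that comes to -57.1 kcal/mol. Then comes a reaction energy in electronic energy between the separate, relaxed molecules of the two sides at ωB97X-D/def2-SVP//B3LYP-D3(BJ)/def2-SVP in the gas phase that comes to -66.4 kcal/mol. After that I note a reaction energy in electronic energy between the separate, relaxed molecules of the two sides at ωB97X-D/6-311+G(d,p)//B3LYP-D3(BJ)/def2-SVP in the gas phase that comes to -57.9 kcal/mol. I close with a reaction energy in electronic energy between the separate, relaxed molecules of the two sides at ωB97X-D/def2-TZVP//B3LYP-D3(BJ)/def2-SVP in the gas phase that comes to -58.0 kcal/mol.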